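Propyl member: `C[CH2:4][CH2:7][O:3][CH:2]=[O:6]>>C[CH:4]=[CH2:7].[O:3]=[CH:2][OH:6]`

3-oxo-3-phenylpropyl member: `O=C(c1ccccc1)[CH2:4][CH2:7][O:3][CH:2]=[O:6]>>[OH:6][CH:2]=[O:3].O=C(c1ccccc1)[CH:4]=[CH2:7]`

As drawn, from left to right, either reaction is an ester pyrolysis (syn elimination of an acid from a carboxylic or carbonic ester).

The single change between the two structures is the group on O3: a propyl chain in the propyl member, a 3-oxo-3-phenylpropyl chain in the 3-oxo-3-phenylpropyl member. Each molecule is a formate ester: C2 is the formyl carbon, O6 its carbonyl oxygen and O3 the ester oxygen. O3 is bonded to the chain at C7, a methylene carbon; C7 is bonded to C4, and C4 holds the hydrogen H4. In both reactions H4-O6 forms, H4-C4 breaks and C7-O3 breaks. C4-C7 rises to a double bond, O3-C2 rises to a double bond, and C2-O6 drops to a single bond. At the transition state the reacting atoms form a ring of six atoms. The chains part ways at what C4 carries: a methyl group in the propyl member; in the 3-oxo-3-phenylpropyl member, a benzoyl group, a ketone carbonyl joined to a phenyl ring. That group sits directly on C4, an atom that loses H4. Both reactions give formic acid; the propyl member also gives propene, and the 3-oxo-3-phenylpropyl member gives phenyl vinyl ketone.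

The two barriers have one kind of zero: the reactant at its lowest located minimum; two barriers that lie 1.0 kcal/mol or less apart count as too close to call; each structure is optimised at B3LYP-D3(BJ)/def2-SVP, and the harmonic frequencies are computed on it at the same level; all barriers here come from one level, B3LYP-D3(BJ)/def2-SVP, in the gas phase; a free energy here means 298.15 K and an ideal gas at 1 atm for every molecule.

In electronic energy the calculation gives 49.8 kcal/mol for the propyl member and 40.5 kcal/mol for the 3-oxo-3-phenylpropyl member: the two lie 9.3 kcal/mol apart, and the 3-oxo-3-phenylpropyl member has the lower barrier.

The propyl member's barrier stands at 44.7 kcal/mol and the 3-oxo-3-phenylpropyl member's at 36.8 kcal/mol in free energy; between the two lies a gap of 7.9 kcal/mol, the 3-oxo-3-phenylpropyl member being the lower.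

The change from electronic energy to free energy moves the propyl member's barrier by -5.1 kcal/mol and the 3-oxo-3-phenylpropyl member's by -3.7 kcal/mol: the gap (the 3-oxo-3-phenylpropyl member's barrier less the propyl member's) goes from -9.3 kcal/mol to -7.9 kcal/mol and so moves by 1.4 kcal/mol.

Taking the counted pairs of the class together, 157 pairs of 169 reactions, the sizes of the moves have these medians: 4.9 kcal/mol for a barrier, 0.4 kcal/mol for a gap; for eight of ten gaps the move is 1.1 kcal/mol or less; the order that is called in electronic energy, in 105 pairs, stands in free energy in 98, is turned round in none and is too close to call in 7; this pair is one of those counted.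

With a further pair of the class in view, take the gap in electronic energy as the estimate of the gap in free energy, usually to within 1.1 kcal/mol; the barriers themselves move at least twice as far: 4.9 kcal/mol in the median against 0.4 kcal/mol; how true the harmonic treatment is lies outside these numbers.

Worked on this pair: a move of 1.4 kcal/mol, beyond the 1.1 kcal/mol that eight of ten keep; the order of the two holds, with the 3-oxo-3-phenylpropyl member the lower in electronic energy as in free energy.

How often such an estimate holds was counted on some computed cases of the class; for further cases it may hold less often.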